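We begin at the board with the groups. In `O=c1o[cH:1][cH:6][cH:3][cH:8]1` C1 carries the ring oxygen, and C8 stands next to the carbonyl carbon. In `CO/[CH:2]=[CH:9]/C#N` C2 carries the methoxy group and C9 the cyano group. Between C1 and C8 we count C6 and C3 along the ring. We draw the other side as `CO[C@@H:2]1[C@@H:8]2C(=O)O[C@@H:1]([CH:6]=[CH:3]2)[C@H:9]1C#N`. Reading across, C8-C2 forms and C1-C9 forms. C3-C6 rises to a double bond, C8-C3 and C6-C1 drop to single bonds, and C2-C9 drops to a single bond. The step drawn here, read from left to right, is a Diels-Alder reaction of a 2-pyrone with an alkene.

Now we ask what one would expect from these structures alone. The forecaster reasoned that the ring would be a poor partner because its carbons belong to a delocalised lactone, and that this stabilisation would have to be paid for in the barrier. It mistook C1 for the electron-rich end of the ring and C8 for the electron-poor end, though in this pyrone C8 is the electron-rich end and C1 the electron-poor one. The forecaster also mistook C9 for the electrophilic carbon of the alkene and C2 for the nucleophilic one, though the methoxy and cyano groups make C9 nucleophilic and C2 electrophilic. On those mistaken premises the forecaster judged the pairing of C1 with C9 to be the stronger one, so C1-C9 should change before C8-C2. The forecaster thought that the methoxy and cyano groups would partly neutralise one another, so the path should run in one stage with no zwitterionic intermediate. The forecaster pictured a ring with only part of its conjugation lost at the top, and it expected a central transition state. The forecaster guessed a figure for the barrier as well.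

Now we turn to the calculation. The level is B3LYP-D3(BJ)/def2-SVP in the gas phase and the energies are given in electronic energy, unless something else is named; a barrier is counted from the complex of the two partners. The bond orders are of Wiberg's kind, in the IAO basis and the charges are IAO charges. We put our fingers on C8 and C2, and on C1 and C9. At 3% of the stretch of the path in which the bonds change the electronic energy at B3LYP-D3(BJ)/def2-SVP in the gas phase is 13.0 kcal/mol above the complex of the two partners, with C8-C2 at 2.72 Å (bond order 0.05), C1-C9 at 2.57 Å (0.06).

Where does the transition state lie? The transition state lies at 46% of the stretch of the path in which the bonds change. At that spot we look again at C8-C2 and C1-C9. At 46% of the stretch of the path in which the bonds change the electronic energy at B3LYP-D3(BJ)/def2-SVP in the gas phase is 27.7 kcal/mol above the complex of the two partners, with C8-C2 at 2.31 Å (bond order 0.34), C1-C9 at 2.06 Å (0.47). The blind forecast that the transition state would be central holds: the two forming bonds have made 43% of their change in bond order at the transition state, on average: by that measure (under 40% early, over 60% late) it is central; where it lies on the way, in per cent of the stretch, is another measure.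

Do C1-C9 and C8-C2 change together or one after the other? C1-C9 is half changed at 47% of the stretch of the path in which the bonds change. C8-C2 is half changed at 57% of that stretch. The blind forecast that C1-C9 would change before C8-C2 along the path has the numbers leaning in its favour: they put C1-C9 ahead, though not by enough on every measure for a firm call.

How high is the top? The calculation gives a barrier of 29.6 kcal/mol in electronic energy above the complex of the two partners at ωB97M-V/def2-TZVP//B3LYP-D3(BJ)/def2-SVP in the gas phase. Beside it stands a barrier of 27.7 kcal/mol in electronic energy above the complex of the two partners at B3LYP-D3(BJ)/def2-SVP in the gas phase. The blind forecast of 25.0 kcal/mol for the barrier in electronic energy above the complex of the two partners at B3LYP-D3(BJ)/def2-SVP in the gas phase came out 2.7 kcal/mol too low.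

At 46% of the stretch of the path in which the bonds change the path is not yet at its end: the energy there lies 34.9 kcal/mol above the minimum at the product end of the path. Next comes a reaction energy in electronic energy between the minima at the two ends of the path at B3LYP-D3(BJ)/def2-SVP in the gas phase that comes to -7.2 kcal/mol.

How many stages does the path run in? The blind forecast that the path would run in one stage holds: the path has a single stage. This step's reaction energy is better taken from ωB97M-V/def2-TZVP, which on the same geometries gives -15.9 kcal/mol.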